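Start with the bonds that have to be made and broken in `CC(C)/[CH:5]=[S+:6]/[O-:8].FC(F)(F)[C:9]#[CH:4]>>CC(C)[C@H:5]1[S:6][O:8][C:9](C(F)(F)F)=[CH:4]1`. As drawn, from left to right, this step is a 1,3-dipolar cycloaddition of a sulfine (a thiocarbonyl oxide) to an alkyne.

What has to be made? Two new bonds, C5-C4 and O8-C9. What has to be broken? In the drawing, no bond goes away entirely: C5-S6 drops to a single bond, C4-C9 drops to a double bond, and S6-O8 is drawn as a single bond on both sides of the arrow.

Now take the two molecules in turn. The sulfine `CC(C)/[CH:5]=[S+:6]/[O-:8]` offers a chain of three atoms: C5, S6 and O8. C5 is the carbon end; it bears one hydrogen and an isopropyl group and is double-bonded to S6. S6 carries the formal positive charge, and O8, at the other end of the chain, carries the formal negative charge. What about the alkyne `[CH:4]#[C:9]C(F)(F)F`? Its triple bond joins C4 and C9. C4 is the terminal carbon, with one hydrogen, and C9 bears the trifluoromethyl group.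

Which end meets which? As drawn, the carbon end of the sulfine, C5, bonds to the hydrogen-bearing C4, and the oxygen end, O8, bonds to C9, the carbon with the trifluoromethyl group. At the saddle point the reacting atoms form a ring of five atoms: C5, S6, O8, C9 and C4.

And what is new in the product `CC(C)[C@@H:5]1[CH:4]=[C:9](C(F)(F)F)[O:8][S:6]1`? You see a five-membered ring with sulfur and oxygen side by side, no formal charges, and a stereocentre at C5, which now bears the isopropyl group, one hydrogen, S6 and C4.

On geometries from B3LYP-D3(BJ)/def2-SVP throughout: electronic energies in the gas phase, with barriers from the separated molecules. At B3LYP/def2-SVP this step's barrier is 16.4 kcal/mol, at B3LYP-D3(BJ)/def2-SVP 9.2 kcal/mol: a move by -7.2 kcal/mol. Among the 511 steps of its class computed alike the median move is -8.9 kcal/mol; between -10.6 kcal/mol and -6.8 kcal/mol lie eight of ten: this step lies inside that span. A next step of this class computed alike: its barrier at B3LYP/def2-SVP plus the class's median, give or take 2.1 kcal/mol, is what to expect at B3LYP-D3(BJ)/def2-SVP: it held in eight of ten or more of these steps. For this step the sum is 7.5 kcal/mol and the barrier at B3LYP-D3(BJ)/def2-SVP 9.2 kcal/mol: 1.7 kcal/mol apart, within the allowance. A basis as small as def2-SVP describes oxidised sulfur poorly. With the geometries unchanged, a better level, ωB97M-V/def2-TZVP, gives this step a barrier of 19.2 kcal/mol.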